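Here is the step on our board: `[Pd+:1](<-[P:4](C)(C)C)([CH2:6][CH2:5]c1cccc2c1NC(=O)[C@]2(CC(=O)c1ccc(cc1)OC)O)<-[P:3](C)(C)C>>[PdH+:1]<-1(<-[P:3](C)(C)C)(<-[P:4](C)(C)C)<-[CH:5](c2c3c([C@](O)(CC(=O)c4ccc(cc4)OC)C(=O)N3)ccc2)=[CH2:6]1`. We begin at the methoxy group on the far benzene ring and walk across that ring to the ketone, then through a methylene to a ring carbon carrying a hydroxy group. That carbon sits in a five-membered lactam fused to another benzene ring, and next to the carbon bearing the lactam nitrogen, that ring holds C5. From C5 we step to C6, and C6 brings us to the metal. The drawing shows a beta-hydride elimination at cationic palladium. At the start Pd1 carries two trimethylphosphine ligands. A neural network potential named OrbMol v2 supplied both energies and geometries. At the start H5 and C5 are held by Pd1 in an agostic contact, which the drawing does not show. In the drawing Pd1-H5 forms while C5-H5 breaks; C5 joins Pd1 as part of the bound alkene. This is one step of the cycle, from a complex taken as formed. The whole is a singly charged cation, treated without a counterion.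

The forecaster had the drawing, the type of step and a note on the start, and no number. It reasoned that the electron-poor metal had filled its open site with the C5-H5 bond, that much of the geometric cost of bringing H5 to the metal was already paid, and that the barrier was small, though raised by that stabilised reference. It judged that the phosphines, strong donors, helped the metal accept a hydride but crowded it, and that H5 ending opposite P3 carried a real penalty. It credited the aryl group with loosening the benzylic hydrogen and giving a styrene-like alkene, yet saw that alkene holding the metal less tightly and sitting awkwardly beside the phosphines. It set the distant hydroxy, lactam and ketone groups aside, apart from mild electrostatic contacts with the cation. It concluded that a mildly uphill step had a late saddle point, with the metal to H5 distance near a true hydride bond and the C5-H5 bond clearly stretched.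

Now we open the calculation and follow H5, the atom that travels. Before the step C5-H5 is 1.19 Å, at the saddle point 1.71 Å. For C5-H5 at the saddle point the guess stood at 1.50 Å, 0.21 Å too short. Pd1-H5 goes from 1.59 Å in the transition state to 1.56 Å after the step. For Pd1-H5 at the saddle point the forecast stood at 1.60 Å, 0.01 Å too long. We move on to the carbons that stay on the metal. Pd1-C5 is 2.36 Å before the step and 2.33 Å in the transition structure. Pd1-C6 runs from 2.03 Å through 2.15 Å at the saddle point to 2.28 Å. Before the step C6-C5 is 1.50 Å, at the saddle point 1.41 Å, after the step 1.37 Å. Next come the phosphorus atoms, each carrying its three methyl groups. On Pd1, C6 lies opposite P4 at the start and the former H5 opposite P3 at the end; rearranged forms were not computed. Pd1-P3 is 2.27 Å before the step, 2.35 Å in the transition structure and 2.40 Å after the step. Pd1-P4 goes from 2.38 Å through 2.31 Å in the transition state to 2.26 Å.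

We turn from the distances to the energies. OrbMol v2 was fitted to ωB97M-V/def2-TZVPD, and a small network taught at this level on similar steps corrected its electronic energies. We draw the energy axis beside the distances. Energies are gas-phase electronic energy, counted from the starting minimum. Our profile opens with a climb of 4.5 kcal/mol to the saddle point. One initial conformer stands behind the barrier. The guess of 6.0 kcal/mol for the barrier turned out 1.5 kcal/mol too high. The end lies 3.0 kcal/mol above the start. The forecast of 3.0 kcal/mol for end minus start met the computed value. In one direction, forward or back, the barrier is near the error of the method. Zero-point energy is missing from the electronic energies, while a hydrogen moves in this step.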